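`[H]/[O+:3]=[C-:5]/[C:6]1(C)N(O)C=[N:2]1`

Start with the bonds, class. C5-N2 forms and C6-N2 breaks, and you can read both off the labelled reaction `[H]/[O+:3]=[C-:5]/[C:6]1(C)N(O)C=[N:2]1>>C[c:6]1n(O)c[n:2][c:5]1[OH:3]`. Look at what this does to the skeleton. In the reactant `[H]/[O+:3]=[C-:5]/[C:6]1(C)[N:2]=CN1O` the ring has four members, and C6 is one of them. C6 carries a methyl group, the ring nitrogen that bears a hydroxyl group, the imine nitrogen N2, and, outside the ring, the carbon C5. C5 is drawn with a formal negative charge and a double bond to O3, which is drawn positive and holds a hydrogen. In the product `C[c:6]1[c:5]([OH:3])[n:2]cn1O` C5 has entered the ring between C6 and N2, so the ring now has five members, and O3 is a plain hydroxyl group on C5.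

What is the motion, then? N2 moves from C6 to the neighbouring carbon C5. At the transition state the reacting atoms C5, C6 and N2 make a ring of three atoms.

How far apart are these atoms at the saddle point? You need end points to judge that. The optimised reactant has a C6-N2 distance of 1.50 Å at the reactant end of the path, and the new bond settles at a C5-N2 distance of 1.36 Å at the product end of the path. Between those limits, C6-N2 at the transition state, 1.88 Å, is shorter than C5-N2, 1.94 Å.

Lengths are one measure; what do the bond orders tell you? A word on definitions: the bond orders are of Wiberg's kind, in the IAO basis and the charges are IAO charges, at B3LYP-D3(BJ)/def2-SVP. In the calculation C5-N2 stands at 31% of its change in bond order at the transition state, and C6-N2 stands at 42% of its change in bond order. For the pair, the two forming and breaking bonds have made 36% of their change in bond order on average. Where does that place the saddle point between reactant and product? By the calculation's own classification, the transition state is early. Does N2 pause anywhere on its way? Along the computed path, the path has a single stage.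

What about the two bonds that stay in place but change character? The saddle point shows a C5-O3 bond order of 1.21 at the transition state and a C5-C6 bond order of 1.24.

Does charge move as N2 migrates? The migrating nitrogen carries a charge of -0.35 e on N2 at the reactant end of the path and a charge of -0.30 e on N2 at the transition state. The carbon that receives it carries a charge of -0.04 e on C5 at the reactant end of the path and a charge of -0.06 e on C5 at the transition state.

Now you can ask about energy, and here is the convention: energies are given in electronic energy at ωB97M-V/def2-TZVP//B3LYP-D3(BJ)/def2-SVP in the gas phase, unless something else is named, and a barrier is counted from the minimum at the reactant end of the path. How high is the climb? The computed answer is that on the geometries optimised at B3LYP-D3(BJ)/def2-SVP, the saddle point's and those of the minima on both sides, the barrier in electronic energy above the minimum at the reactant end of the path in the gas phase comes to 22.1 kcal/mol at B3LYP-D3(BJ)/def2-SVP, 24.8 kcal/mol at M06-2X/def2-TZVP and 25.1 kcal/mol at ωB97M-V/def2-TZVP. And where does the step end? The five-membered product closes the path with a -86.7 kcal/mol reaction energy in electronic energy between the minima at the two ends of the path at ωB97M-V/def2-TZVP//B3LYP-D3(BJ)/def2-SVP in the gas phase.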